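Which bonds have to be made and broken in `C[C:2]1=[C:8](Cl)[CH2:7][C:6](=[O:4])[CH2:9]1>>C[C:2]([C:8](Cl)=[CH2:7])=[CH2:9].[C-:6]#[O+:4]`? Two bonds break, C7-C6 and C9-C6, and both of them end at the carbonyl carbon C6. No new bond joins atoms that were apart in the reactant: what is made is made from bonds already there. C7-C8 rises to a double bond, C2-C9 rises to a double bond, and C6-O4 rises to a triple bond. C8-C2 drops to a single bond.

What does the reactant hold? `C[C:2]1=[C:8](Cl)[CH2:7][C:6](=[O:4])[CH2:9]1` is a five-membered ring. C2 carries the methyl group, C8 carries the chlorine, and the two atoms are joined by the ring's only carbon-carbon double bond. C7 and C9 are methylene groups, and each of them links one end of that double bond to the carbonyl carbon C6, which bears O4.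

What leaves and what stays? Take C6 out of the ring with O4 on it, and the pair stands alone as carbon monoxide, `[C-]#[O+]`. The remaining four carbons, C7, C8, C2 and C9, make an open chain, the diene `[CH2:9]=[C:2](C)[C:8](=[CH2:7])Cl`, with the chlorine still on C8 and the methyl group still on C2. C7 and C9 are now the methylene ends of the diene, and C8-C2 is the single bond at its centre. One molecule enters, two leave, and neither of the two holds a ring.

How high is the barrier to this loss of carbon monoxide?

No structure was relaxed in a solvent: each number there rests on single points at the gas-phase geometries and is set against the gas phase; energies are electronic, at B3LYP-D3(BJ)/def2-SVP, the barrier counted from the minimum at the reactant end of the path; 0.5 kcal/mol or less counts as about the same. The calculation gives this step a barrier of 55.9 kcal/mol in the gas phase. In the conductor-like model acetonitrile raises the barrier by 2.0 kcal/mol and toluene raises it by 1.1 kcal/mol. In SMD acetonitrile raises the barrier by 4.0 kcal/mol and toluene raises it by 3.2 kcal/mol. Between the conductor-like model and SMD the barrier differs most for toluene: by 2.1 kcal/mol, SMD's being the higher.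

The charges are IAO charges. The labelled atoms are the ring carbons C2, C8, C7, C6 and C9 of `C[C:2]1=[C:8](Cl)[CH2:7][C:6](=[O:4])[CH2:9]1` and the carbonyl oxygen O4; at them C7-C6 and C9-C6 break, C7-C8 and C2-C9 rise to double bonds, C6-O4 rises to a triple bond and C8-C2 drops to a single bond. The labelled atoms bear 0.41 e less charge, whatever its sign, at the transition state than at the reactant end of the path. In every 100 steps computed alike whose labelled atoms bear over 0.10 e less charge, signs aside, at the transition state, acetonitrile in the conductor-like model lowers the barrier in 31, raises it in 32 and leaves it about the same in 37: this step belongs to the 32 with the higher barrier; in SMD acetonitrile raises this step's barrier.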